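What the forecaster could see in this case were structures: the two reactants, the two products, the bonds that change, the level and the medium. No number of the calculation was open to it.

The step as drawn is `FC(F)(F)/C=[C:9](\[NH3+:4])[O-:2].[OH2:8]>>FC(F)(F)/C=[C:9](\[NH2:4])[OH:2].[OH2:8]`. The step drawn here, read from left to right, is a proton transfer step of an addition of a nitrogen nucleophile to a heterocumulene (the proton moves in the zwitterion over one relay molecule). Partner A is `[NH3+:4]/[C:9]([O-:2])=C\C(F)(F)F`, which bears O2, N4, H4 and C9, and partner B is `[OH2:8]`, which bears H8 and O8. In partner A, C9 carries the nitrogen N4, the oxygen O2 and a carbon-carbon double bond whose other end bears the trifluoromethyl group. As drawn, N4 has a positive formal charge and O2 a negative one, both on substituents of the same carbon. On the product side both formal charges are gone: N4 ends as an amino group and O2 as a hydroxyl group on C9. Partner B is a single water molecule, and O8 is the atom through which the traffic runs, giving away H8 and receiving H4. Two bonds form, H4-O8 and O2-H8, and two break, H4-N4 and O8-H8.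

The forecaster reasoned that the water would bridge the two charged centres. It expected each partial shift to be easy because each would move a proton between heavy atoms of comparable affinity. The forecaster reasoned that the free energy counted from the separated molecules would have to pay for fixing the water in its bridging position. The forecaster reasoned that the trifluoromethyl group would make O2 a weaker base. It expected the pull of H8 toward O2 to be somewhat reluctant. The forecaster concluded that the transition state should sit near the middle of the path. It expected both transferring hydrogens to lie roughly midway between donor and acceptor. It expected H4-O8 to be stretched beyond a normal bond at the transition state. It expected O8-H8 to be stretched somewhat less.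

Now the geometry of the path, taken one hydrogen at a time. H4 sits on N4, and the computed path has H4-N4 measuring 1.04 Å at the reactant end of the path and H4-N4 measuring 1.36 Å at the transition state. Its new partner is O8, and the bond there appears with H4-O8 measuring 0.97 Å at the product end of the path and H4-O8 measuring 1.17 Å at the transition state. The forecast of 1.25 Å for H4-O8 came out 0.08 Å too long, which counts as a hit. The other hydrogen, H8, sits on O8, where the optimised structures have O8-H8 measuring 0.99 Å at the reactant end of the path and O8-H8 measuring 1.14 Å at the transition state. The forecast of 1.15 Å for O8-H8 came out 0.01 Å too long, which counts as a hit. Its destination is O2, with O2-H8 measuring 0.99 Å at the product end of the path and O2-H8 measuring 1.31 Å at the transition state. O2-H8 at the transition state, 1.31 Å, is longer than H4-O8, 1.17 Å.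

The next question is how far each bond has travelled. By bond order is meant the Wiberg bond order in the IAO basis, by charge the IAO charge, at B3LYP-D3(BJ)/ma-def2-SVP (with p functions on hydrogen). For the pair at H4 the calculation shows H4-N4 with a bond order of 0.40 at the transition state and H4-O8 with a bond order of 0.48. For the pair at H8 it shows O8-H8 with a bond order of 0.51 and O2-H8 with a bond order of 0.36. Around C9 the optimised structure has N4-C9 with a bond order of 0.96 and O2-C9 with a bond order of 1.32. Set against the two ends of the path, H4-N4 has covered 49% of the way to its product bond order, and H4-O8 has covered 52% of the way to its product bond order. At the transition state, H4-O8 and H4-N4 are about equally far along. For the other hydrogen, O8-H8 has covered 40% of the way to its product bond order at the transition state, and O2-H8 has covered 41% of the way to its product bond order. At the transition state, O2-H8 and O8-H8 are about equally far along. Along the path O2-H8 and O8-H8 change together, and the path has a single stage. The four forming and breaking bonds have made 46% of their change in bond order on average at the transition state. The blind forecast that the transition state would be central holds: the transition state is central.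

The charges on the heavy atoms of the relay come next. On N4 the calculation has a charge of -0.37 e on N4 at the reactant end of the path and a charge of -0.46 e on N4 at the transition state. On O8 the corresponding pair is a charge of -0.74 e on O8 at the reactant end of the path and a charge of -0.64 e on O8 at the transition state. Across the two partners, partner A has taken up 0.09 e of charge at the transition state, and partner B has given up 0.09 e of charge at the transition state. The frontier orbitals of the separate partners are the next thing to look at. The gap from the HOMO of partner A to the LUMO of partner B at B3LYP-D3(BJ)/ma-def2-SVP (with p functions on hydrogen), 7.4 eV, is smaller than the gap from the HOMO of partner B to the LUMO of partner A at B3LYP-D3(BJ)/ma-def2-SVP (with p functions on hydrogen), 8.8 eV.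

What remains is the energy of the step. Energies are given in free energy (harmonic, 1 atm) at ωB97M-V/def2-TZVP//B3LYP-D3(BJ)/ma-def2-SVP (with p functions on hydrogen) in a conductor-like polarizable continuum model of water, unless something else is named, and a barrier is counted from the separated molecules; the geometries were optimised in that medium too. Reaching the transition state costs each partner a deformation, and the electronic distortion energy of partner A at B3LYP-D3(BJ)/ma-def2-SVP (with p functions on hydrogen) in a conductor-like polarizable continuum model of water, 33.0 kcal/mol, is larger than that of partner B, 12.9 kcal/mol. Set against that stands an electronic interaction energy of -40.9 kcal/mol between the two distorted partners at the transition state at B3LYP-D3(BJ)/ma-def2-SVP (with p functions on hydrogen) in a conductor-like polarizable continuum model of water. The 33.0 kcal/mol of electronic energy to distort partner A, the 12.9 kcal/mol of electronic energy to distort partner B and the electronic interaction energy of -40.9 kcal/mol between them add up to the barrier of 5.0 kcal/mol in electronic energy above the separated molecules at B3LYP-D3(BJ)/ma-def2-SVP (with p functions on hydrogen) in a conductor-like polarizable continuum model of water. Between the two ends of the step lies a reaction energy of -9.8 kcal/mol in free energy (harmonic, 1 atm) between the separate, relaxed molecules of the two sides at ωB97M-V/def2-TZVP//B3LYP-D3(BJ)/ma-def2-SVP (with p functions on hydrogen) in a conductor-like polarizable continuum model of water. The step itself has a barrier in free energy (harmonic, 1 atm) above the separated molecules at ωB97M-V/def2-TZVP//B3LYP-D3(BJ)/ma-def2-SVP (with p functions on hydrogen) in a conductor-like polarizable continuum model of water that comes to 13.3 kcal/mol. The blind forecast of 9.0 kcal/mol for the barrier in free energy (harmonic, 1 atm) above the separated molecules at ωB97M-V/def2-TZVP//B3LYP-D3(BJ)/ma-def2-SVP (with p functions on hydrogen) in a conductor-like polarizable continuum model of water came out 4.3 kcal/mol too low.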